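Let's walk through one step today, and here it is: `C[c:1]1[n:4][n:2][cH:7][n:6][n:8]1.FC(F)(F)[CH:10]=[CH2:9]>>C[C@:1]12[N:4]=[N:2][C@H:7]([N:6]=[N:8]1)[C@@H:10](C(F)(F)F)[CH2:9]2`. Which bonds have to be made? Two: C1-C9 and C7-C10 form, so the alkene carbons C9 and C10 end up tied across the ring, at C1 and C7. Which bonds have to be broken? As drawn, none breaks outright; what you get are changes of order. C9-C10 drops to a single bond. C1-N8, C1-N4, N6-C7 and N2-C7 drop to single bonds, while N8-N6 and N4-N2 rise to double bonds. The methyl group stays on C1, and the trifluoromethyl group stays on C10.

The step drawn here, read from left to right, is a Diels-Alder reaction of an azine with an alkene.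

So what is open? How high is the climb to the saddle point? And when someone tells you "the barrier", which number do you mean, given that one saddle point can carry several correct values?

You need a convention before any number: energies are given in electronic energy at ωB97M-V/def2-TZVP//B3LYP-D3(BJ)/def2-SVP in the gas phase, unless something else is named, and a barrier is counted from the separated molecules. For our step, the calculation finds a 15.4 kcal/mol barrier in electronic energy above the separated molecules at ωB97M-V/def2-TZVP//B3LYP-D3(BJ)/def2-SVP in the gas phase.

Is that the one number you can quote? Look at what happens when the structures stay put and only the evaluation of the energy changes. Keeping the structures of the saddle point and of the minima on both sides as B3LYP-D3(BJ)/def2-SVP gave them, the barrier in electronic energy above the separated molecules in the gas phase is 10.9 kcal/mol at B3LYP-D3(BJ)/def2-SVP, 14.9 kcal/mol at M06-2X/def2-TZVP, 7.5 kcal/mol at PBE0-D3(BJ)/def2-SVP, 18.1 kcal/mol at ωB97X-D/def2-TZVP and 15.4 kcal/mol at ωB97M-V/def2-TZVP.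

How far does each of three of these values sit from the value of the method that made the geometries? Take them in turn. To begin, set against B3LYP-D3(BJ)/def2-SVP, M06-2X/def2-TZVP//B3LYP-D3(BJ)/def2-SVP raises the barrier, counted from the separated molecules, by 4.0 kcal/mol, both in electronic energy in the gas phase. Next, set against B3LYP-D3(BJ)/def2-SVP, PBE0-D3(BJ)/def2-SVP//B3LYP-D3(BJ)/def2-SVP lowers the barrier, counted from the separated molecules, by 3.4 kcal/mol, both in electronic energy in the gas phase. And for the last of the three, set against B3LYP-D3(BJ)/def2-SVP, ωB97X-D/def2-TZVP//B3LYP-D3(BJ)/def2-SVP raises the barrier, counted from the separated molecules, by 7.2 kcal/mol, both in electronic energy in the gas phase.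

Where does the step lead, then? To `C[C@:1]12[CH2:9][C@H:10](C(F)(F)F)[C@H:7]([N:2]=[N:4]1)[N:6]=[N:8]2`, where C1 and C7 are now joined by three bridges: N4-N2, N8-N6 and C9-C10. The calculation puts a reaction energy of -22.2 kcal/mol in electronic energy between the minima at the two ends of the path at ωB97M-V/def2-TZVP//B3LYP-D3(BJ)/def2-SVP in the gas phase. Beside it stands a reaction energy of -17.9 kcal/mol in electronic energy between the minima at the two ends of the path at B3LYP-D3(BJ)/def2-SVP in the gas phase.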